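Start with the drawing, the way I read any scheme: `CC/[CH:7]=[CH:8]/[CH+]/[CH:9]=[CH:1]/Cl>>CC[C@@H:7]1[CH+:8]C=[CH:9][C@H:1]1Cl`. An ethyl group sits on C7 and a chlorine atom on C1, and these two carbons are the ends of the unsaturated stretch that have to meet. C8 and C9 each carry a hydrogen, and the carbon between them bears the formal positive charge. The step drawn here, read from left to right, is a 4 pi electrocyclic ring closure of a pentadienyl cation. C7-C1 is the one bond that forms. C7-C8 and C9-C1, drawn double on the left, each drop to a single bond, and the bond between C9 and the central carbon of the pentadienyl unit rises to a double bond. The product as drawn holds a five-membered ring, with the ethyl group and the chlorine atom on neighbouring ring carbons and the formal positive charge on C8.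

One note on terms comes ahead of the questions: by bond order is meant the Wiberg bond order in the IAO basis, by charge the IAO charge, at B3LYP-D3(BJ)/def2-SVP. Now, what does anyone planning around this cation want to know? How close are C7 and C1 as the ring shuts? How far have the old double bonds gone by then? Does charge move onto the two ends that meet? What does the closure cost, and where does it finish?

The optimised saddle point, a structure with a single imaginary frequency of 283i cm-1, has C7-C1 at 2.05 Å at the transition state, and the new ring has C7-C1 at 1.55 Å at the product end of the path. How far along is the new bond? C7-C1 has made 43% of its change in bond order at the transition state, with a C7-C1 bond order of 0.45. And the two bonds drawn double on the left? The computed structure shows a C7-C8 bond order of 1.31 beside a C9-C1 bond order of 1.30. Where does this point lie between the two ends of the step? The transition state is central, and along the path the bonds change in one stage.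

Next, the charges on the meeting carbons. The ethyl end shows C7 with a charge of 0.04 e at the reactant end of the path and C7 with a charge of -0.03 e at the transition state. The chlorine end shows C1 with a charge of -0.05 e at the reactant end of the path and C1 with a charge of -0.10 e at the transition state.

Now the cost. Energies are given in electronic energy at ωB97M-V/def2-TZVP//B3LYP-D3(BJ)/def2-SVP in the gas phase, unless something else is named, and a barrier is counted from the reactant at its lowest located minimum. How high is the climb, and how much does it depend on the method? On the geometries optimised at B3LYP-D3(BJ)/def2-SVP, the saddle point's and those of the minima on both sides, the barrier in electronic energy above the reactant at its lowest located minimum in the gas phase comes to 19.3 kcal/mol at B3LYP-D3(BJ)/def2-SVP, 21.5 kcal/mol at B3LYP/6-31G(d), 16.1 kcal/mol at PBE0-D3(BJ)/def2-SVP, 16.1 kcal/mol at ωB97X-D/def2-SVP and 14.9 kcal/mol at ωB97M-V/def2-TZVP. What about a solvent around the cation? Going from the gas phase to the SMD (solvation model based on density) continuum model of acetonitrile at B3LYP-D3(BJ)/def2-SVP, in electronic energy, lowers the barrier, counted from the reactant at its lowest located minimum, by 4.3 kcal/mol. Where does the step finish? It ends with a reaction energy in electronic energy between the separate, relaxed molecules of the two sides at ωB97M-V/def2-TZVP//B3LYP-D3(BJ)/def2-SVP in the gas phase that comes to -0.2 kcal/mol.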